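What the forecaster could see in this case was limited to the structures of the step, the bonds that change and the question put; it saw no number of the calculation. The step as drawn is `[cH:6]1[c:8]([cH:4]c(c(O)[c:1]1[O:9][C:5](C)(C)[CH:11]=[CH2:10])C(=O)NCc1ccc(cc1)F)S(=O)(=O)NC(C)(C)C>>[CH:4]1C(=C([C:1](=[O:9])[C@H:6]([CH2:10][CH:11]=[C:5](C)C)[C:8]=1S(NC(C)(C)C)(=O)=O)O)C(NCc1ccc(cc1)F)=O`. The step is a Claisen rearrangement of an allyl aryl ether.

In the reactant, O9 joins the ring carbon C1 to C5, and C5 carries two methyl groups and a vinyl group made up of C11 and C10. The ring carbon C6 bears a hydrogen and stands between C1 and C8, and C8 bears the sulfonamide group. Two bonds change outright: C10-C6 forms and C5-O9 breaks. In the product, C1 carries O9 as a carbonyl oxygen, C6 bears the new chain, C10-C11 has dropped to a single bond, and C11-C5 is a double bond.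

The forecaster argued that the step had to pay for disrupting the ring and that this would keep the barrier high. It reasoned that the tertiary C5 would stabilise developing positive charge. It thought that the sulfonamide and amide groups would make the ring an electron-poor and better leaving partner. Both effects should weaken C5-O9 and lower the barrier. The forecaster expected some cost from the sulfonamide-bearing carbon next to C6 as C10 approached. The forecaster concluded with one figure for the barrier. The forecaster pictured both partial bonds at the transition state as long. It expected C5-O9 to be stretched beyond the unsubstituted case. It reasoned that C10-C6 would remain long because the polar allyl-cation-like fragment would bond only weakly.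

The origin of both geometries and energies is a neural network potential named OrbMol v2. Gas-phase electronic energy is meant, counted from the path's first minimum. The product, with its carbonyl at C1, comes with a reaction energy of 5.9 kcal/mol from one end of the path to the other. For the step itself, the calculation gives a barrier that comes to 30.1 kcal/mol. The blind forecast of 30.5 kcal/mol for the barrier proved 0.4 kcal/mol too high. The path began from a single initial conformer.

Now the structure of the saddle point. Wiberg bond orders are those of GFN2-xTB. Within the ring, the transition state has C1-C6 with a bond order of 1.22 in the transition structure, C6-C8 with a bond order of 1.23 and C8-C4 with a bond order of 1.57. Outside the ring, the same structure has O9-C1 with a bond order of 1.48, C11-C5 with a bond order of 1.40 and C10-C11 with a bond order of 1.49.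

The carbon-oxygen bond comes next, and the saddle point shows C5-O9 with a bond order of 0.24. The reactant has C5-O9 measuring 1.46 Å at the reactant end of the path, and the optimised saddle point has C5-O9 of length 2.15 Å at the saddle. The forecast of 2.35 Å for C5-O9 was 0.20 Å too long.

For the carbon-carbon bond that joins the chain to the ring, the saddle point shows C10-C6 with a bond order of 0.32. The product has a C10-C6 separation of 1.57 Å at the end of the path, and the saddle point has a C10-C6 length of 2.18 Å at the transition state. The forecast of 2.48 Å for C10-C6 was 0.30 Å too long. The potential imitates ωB97M-V with def2-TZVPD. The energy of the saddle point was lowered by three tenths of a kcal/mol, to match DFT on related steps.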